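The six-membered carbon ring of `CC(=O)OCC1CC[C:7](=[O+:9][O-:5])[CH2:4]C1` carries a carbonyl oxide unit on C7 and an acetoxymethyl group on the ring carbon opposite C7. C7 is doubly bonded to O9, which bears a formal positive charge, and O9 is bonded to the terminal O5, which bears a formal negative charge. C4, a ring methylene next to C7, bears H4. The acetoxymethyl group stands on neither C4 nor C7.

The reaction as drawn is `CC(=O)OCC1CC[C:7](=[O+:9][O-:5])[CH2:4]C1>>CC(=O)OC[C@@H]1CC[C:7]([O:9][OH:5])=[CH:4]C1`. As drawn, from left to right, this step is a 1,4-shift of a hydrogen from the syn alkyl group of a carbonyl oxide to its end oxygen. The H4-C4 bond breaks and the H4-O5 bond forms. C4-C7 rises to a double bond, and C7-O9 drops to a single bond. The product carries no formal charges, and its ring still has six atoms.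

The saddle point of this step and the minima on both sides were optimised at B3LYP-D3(BJ)/def2-SVP in the gas phase. Each further level is a single-point energy on those geometries. How high is the barrier at the level of the geometry? What do the two further levels give for the same saddle point, and how far does each stand from the first value?

What follows is electronic energy at B3LYP-D3(BJ)/def2-SVP in the gas phase, with each barrier counted from the reactant at its lowest located minimum, wherever nothing else is named. On these geometries the calculation arrives at a barrier of 15.3 kcal/mol at B3LYP-D3(BJ)/def2-SVP in the gas phase, in electronic energy, above the reactant at its lowest located minimum. The first single point comes to a barrier of 15.7 kcal/mol at M06-2X/def2-TZVP//B3LYP-D3(BJ)/def2-SVP in the gas phase, in electronic energy, above the reactant at its lowest located minimum. The second single point comes to a barrier of 15.1 kcal/mol at ωB97X-D/def2-SVP//B3LYP-D3(BJ)/def2-SVP in the gas phase, in electronic energy, above the reactant at its lowest located minimum.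

The same three levels also place the product against the reactant. The level of the geometry yields a -19.2 kcal/mol reaction energy at B3LYP-D3(BJ)/def2-SVP in the gas phase, in electronic energy, between the reactant and the product, each at its lowest located minimum. The first single point yields a -22.6 kcal/mol reaction energy at M06-2X/def2-TZVP//B3LYP-D3(BJ)/def2-SVP in the gas phase, in electronic energy, between the reactant and the product, each at its lowest located minimum. The second single point yields a -20.5 kcal/mol reaction energy at ωB97X-D/def2-SVP//B3LYP-D3(BJ)/def2-SVP in the gas phase, in electronic energy, between the reactant and the product, each at its lowest located minimum.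

That leaves the barrier shifts against the level of the geometry. In electronic energy in the gas phase, the change from B3LYP-D3(BJ)/def2-SVP to M06-2X/def2-TZVP//B3LYP-D3(BJ)/def2-SVP moves the barrier, counted from the reactant at its lowest located minimum, by 0.4 kcal/mol: the two values count as about the same. In electronic energy in the gas phase, the change from B3LYP-D3(BJ)/def2-SVP to ωB97X-D/def2-SVP//B3LYP-D3(BJ)/def2-SVP moves the barrier, counted from the reactant at its lowest located minimum, by 0.2 kcal/mol: the two values count as about the same.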